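`C[S:7][O:2][C:6](C)(C)[C:1]#[C:8]c1ccccc1`

A methyl group on S7, two methyl groups on C6 and a phenyl ring on C8 are the groups that sit on the reacting atoms in `C[S:7][O:2][C:6](C)(C)[C:1]#[C:8]c1ccccc1>>C[S@@:7](=[O:2])[C:8](c1ccccc1)=[C:1]=[C:6](C)C`. As drawn, from left to right, this step is a [2,3]-sigmatropic rearrangement of a propargylic sulfenate to an allenyl sulfoxide.

On the left, the reacting atoms make an open chain of five: S7, O2, C6, C1, C8. S7 sits at one end and holds only its methyl group and O2. O2 links S7 to C6. C6 bears O2, C1 and its two methyl groups, and it carries no hydrogen. C1 has no group of its own, only its two neighbours in the chain. C8, at the other end of the chain, is the alkyne carbon that holds the phenyl ring directly.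

On the right stands a sulfoxide whose sulfur, S7, bears the methyl group, O2 and C8, and is drawn with a defined configuration. C8, C1 and C6 make up the allene, with C1 in the middle. One end of it bears the phenyl ring and the sulfur, the other the two methyl groups.

C8-S7 forms, joining the two ends of the chain. C6-O2 breaks. O2-S7 rises to a double bond, and so does C1-C6. C8-C1 is drawn triple on the left and double on the right.

The geometries come from B3LYP-D3(BJ)/def2-SVP and stay the same at both levels; reaction energies are differences between the reactant and the product, each at its lowest located minimum; electronic energies in the gas phase are used throughout. For this step the calculation gives a reaction energy of 7.5 kcal/mol at B3LYP-D3(BJ)/def2-SVP and of -0.3 kcal/mol at ωB97M-V/def2-TZVP; that is a shift of -7.8 kcal/mol; so the reaction energy changes sign with the level. In this class, with 89 steps counted, shifts run from -9.2 kcal/mol to -6.7 kcal/mol in eight cases of ten, with a median of -7.8 kcal/mol; this step, one of those counted, lies inside that span. As to a further step of the class, the estimate of the reaction energy at ωB97M-V/def2-TZVP is the value at B3LYP-D3(BJ)/def2-SVP less 7.8 kcal/mol, allowing 1.4 kcal/mol (how far the span above reaches from its median); what the margin covers is the shift's spread among the counted steps, not the error of either level. Worked on this step, 7.5 kcal/mol less 7.8 kcal/mol makes -0.3 kcal/mol: the value at ωB97M-V/def2-TZVP, to the tenth.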